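Bonds to make and break in this step, with the atom labels of the drawn reaction: `O=C(C(F)(F)F)[CH:3]=[CH2:7].O=[N+]([O-])c1ccc([C:6](=[O:5])[O:1][OH:4])cc1>>O=C(C(F)(F)F)[C@H:3]1[CH2:7][O:4]1.O=[N+]([O-])c1ccc([C:6]([OH:5])=[O:1])cc1`. As drawn, from left to right, this step is an epoxidation of an alkene by a peracid (the Prilezhaev reaction).

New on the product side are C7-O4, C3-O4 and H4-O5; gone are O4-O1 and O4-H4. O4 is the outer oxygen of the peroxy unit, the one carrying H4, and O1 is the inner oxygen, bonded to C6. O4 passes from O1 to the two alkene carbons, and H4 passes from O4 to O5, the carbonyl oxygen of the peracid.

The alkene partner on the left is trifluoromethyl vinyl ketone. C7 is its methylene end, doubly bonded to C3, and C3 carries one hydrogen and the ketone carbonyl carbon, which bears the trifluoromethyl group. The other partner is para-nitroperbenzoic acid, with C6 attached to the benzene ring para to the nitro group.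

On the alkene side, C7-C3 drops to a single bond. The first product is an epoxy ketone: a three-membered ring of two carbons and one oxygen, with the trifluoroacetyl group on one ring carbon. C3 is drawn as a stereocentre of one defined configuration, bonded to O4, C7, a hydrogen and the ketone carbon.

On the peracid side, O1-C6 rises to a double bond and C6-O5 drops to a single bond. The second product is para-nitrobenzoic acid, with O1 as its carbonyl oxygen and O5 as its hydroxyl oxygen, bonded to H4.

One set of geometries, optimised at B3LYP-D3(BJ)/def2-SVP, serves both levels; all energies are electronic energies in the gas phase; reaction energies are differences between the separate, relaxed molecules of the two sides. The reaction energy of this step is -50.2 kcal/mol at M06-2X/def2-TZVP, -46.5 kcal/mol at ωB97M-V/def2-TZVP: a shift of +3.7 kcal/mol. Within the class, over 503 counted steps, the median shift is +3.1 kcal/mol and eight of ten fall between +2.5 kcal/mol and +3.8 kcal/mol; this step is among those counted and lies inside that span. With a further step of this class in hand, the class's rule gives its reaction energy at ωB97M-V/def2-TZVP as the one at M06-2X/def2-TZVP plus 3.1 kcal/mol, with a margin of 0.7 kcal/mol, as far as that span reaches from the median; the margin is on the shift between the two levels alone, not on how accurate either level is. Worked on this step, -50.2 kcal/mol plus 3.1 kcal/mol makes -47.1 kcal/mol, against -46.5 kcal/mol at ωB97M-V/def2-TZVP; 0.6 kcal/mol apart, inside the margin.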